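Start with what sits where on the two molecules. The diene `CC/[CH:6]=[CH:5]/[C:4](C)=[CH2:1]` runs C1, C4, C5, C6. C1 is a bare methylene end. C4, its neighbour, carries a methyl group. C5 carries one hydrogen, and C6, the other end, carries an ethyl group. The dienophile `NC(=O)[CH:9]=[CH2:3]` has two carbons in its double bond: C3 is a bare methylene end, and C9 carries the carbamoyl group. Each end of the diene must bond to one end of the dienophile, so a six-membered ring closes, and there are two ways to line the ends up.

One pairing is `CC/[CH:6]=[CH:5]/[C:4](C)=[CH2:1].NC(=O)[CH:9]=[CH2:3]>>CC[C@H:6]1[CH:5]=[C:4](C)[CH2:1][CH2:3][C@H:9]1C(N)=O`: C1-C3 and C6-C9 form, and the ethyl group and the carbamoyl group end up on neighbouring ring carbons. The other pairing is `CC/[CH:6]=[CH:5]/[C:4](C)=[CH2:1].NC(=O)[CH:9]=[CH2:3]>>CC[C@@H:6]1[CH:5]=[C:4](C)[CH2:1][C@@H:9](C(N)=O)[CH2:3]1`: C1-C9 and C6-C3 form, and one ring methylene, C3, stands between the carbon with the ethyl group and the carbon with the carbamoyl group. In either pairing, C4-C5 rises to a double bond, and C1-C4, C5-C6 and C3-C9 each drops to a single bond.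

Each pairing then splits in two by name. Path 1 and path 2 share the pairing of C1 with C3: path 1 is endo and gives `CC[C@H:6]1[CH:5]=[C:4](C)[CH2:1][CH2:3][C@H:9]1C(N)=O`, path 2 is exo and gives `CC[C@@H:6]1[CH:5]=[C:4](C)[CH2:1][CH2:3][C@H:9]1C(N)=O`. Path 4 and path 3 share the pairing of C1 with C9: path 4 is exo and gives `CC[C@@H]1C=C(C)C[C@@H](C(N)=O)C1`, path 3 is endo and gives `CC[C@@H]1C=C(C)C[C@H](C(N)=O)C1`. Endo means that the carbamoyl group on the dienophile points towards the diene's two inner carbons, exo that it points away from them. That makes four transition states from the same two molecules. How far have the new bonds come in each? How high is each barrier? Which paths stand apart, and which lie close?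

For the numbers that come next, here the level is ωB97M-V/def2-TZVP//B3LYP-D3(BJ)/def2-SVP in the gas phase, energies are told in electronic energy and a barrier is measured from the separated molecules, save where something else is named. By bond order is meant the Wiberg bond order in the IAO basis, at B3LYP-D3(BJ)/def2-SVP.

Take path 1. Its optimised structure has lengths of 2.08 Å for C1-C3 and 2.47 Å for C6-C9 at the transition state of path 1, and on average the two forming bonds stand at 35% of their change in bond order. Path 1 has a barrier of 16.3 kcal/mol in electronic energy above the separated molecules at ωB97M-V/def2-TZVP//B3LYP-D3(BJ)/def2-SVP in the gas phase on path 1.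

Path 2 is the exo partner in the same pairing. Its saddle point shows lengths of 2.05 Å for C1-C3 and 2.53 Å for C6-C9 at the transition state of path 2, and on average the two forming bonds stand at 36% of their change in bond order. Path 2 comes to a barrier of 16.7 kcal/mol in electronic energy above the separated molecules at ωB97M-V/def2-TZVP//B3LYP-D3(BJ)/def2-SVP in the gas phase on path 2.

Now the other pairing. In path 4, C6-C3 at the transition state of path 4, 2.13 Å, is shorter than C1-C9, 2.35 Å, and on average the two forming bonds stand at 36% of their change in bond order at the transition state of path 4. Path 4 has a barrier of 18.1 kcal/mol in electronic energy above the separated molecules at ωB97M-V/def2-TZVP//B3LYP-D3(BJ)/def2-SVP in the gas phase on path 4.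

Its endo partner, path 3, has the same two bonds to make. Here C6-C3 at the transition state of path 3, 2.14 Å, is shorter than C1-C9, 2.35 Å, and on average the two forming bonds stand at 36% of their change in bond order at the transition state of path 3. Path 3 shows a barrier of 17.7 kcal/mol in electronic energy above the separated molecules at ωB97M-V/def2-TZVP//B3LYP-D3(BJ)/def2-SVP in the gas phase on path 3.

Set the two paths of the first pairing side by side: the barrier in electronic energy above the separated molecules at ωB97M-V/def2-TZVP//B3LYP-D3(BJ)/def2-SVP in the gas phase of path 2 and that of path 1 lie 0.4 kcal/mol apart, which counts as about the same. Path 1 and path 2 lie too close to name a winner. Turning to path 3, the barrier in electronic energy above the separated molecules at ωB97M-V/def2-TZVP//B3LYP-D3(BJ)/def2-SVP in the gas phase on path 1, 16.3 kcal/mol, is lower than that on path 3, 17.7 kcal/mol. For path 4, the barrier in electronic energy above the separated molecules at ωB97M-V/def2-TZVP//B3LYP-D3(BJ)/def2-SVP in the gas phase on path 4, 18.1 kcal/mol, is higher than that on path 1, 16.3 kcal/mol. Between path 3 and path 2, the barrier in electronic energy above the separated molecules at ωB97M-V/def2-TZVP//B3LYP-D3(BJ)/def2-SVP in the gas phase on path 3, 17.7 kcal/mol, and that on path 2, 16.7 kcal/mol, are about the same. Over the four paths the calculation finds a range of 1.8 kcal/mol between the lowest and the highest value of the barrier in electronic energy above the separated molecules at ωB97M-V/def2-TZVP//B3LYP-D3(BJ)/def2-SVP in the gas phase in the series.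

What sets the transition states apart? How evenly do the two new bonds come along in each path? In rising order of the synchronicity at the transition state: path 2, 0.69, and path 1, 0.72, about the same; path 3, 0.84, and path 4, 0.86, about the same. Within the pairing of path 1 and path 2, which bond has come further? At the transition state of path 1, C6-C9 is less advanced than C1-C3, and at the transition state of path 2, C1-C3 is further along than C6-C9. Where do the four stand on the way from the separated molecules to the ring? The transition state is early in all four paths.

Last come the ring products themselves, each a cyclohexene with its methyl, ethyl and carbamoyl groups in place. How do the four compare in energy with the starting molecules? In rising order of the reaction energy in electronic energy between the separate, relaxed molecules of the two sides at ωB97M-V/def2-TZVP//B3LYP-D3(BJ)/def2-SVP in the gas phase: path 2, -46.3 kcal/mol, and path 3, -46.1 kcal/mol, and path 4, -46.0 kcal/mol, about the same; path 1, -44.9 kcal/mol.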